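Reading the groups at the reacting atoms straight off the drawing: `[CH:2]#[N+:4][O-:5].c1coc([C:7]#[N:9])n1>>c1coc(-[c:7]2[o:5][n:4][cH:2][n:9]2)n1`. C2 carries one hydrogen, and C7 carries an oxazole ring. The step drawn here, read from left to right, is a 1,3-dipolar cycloaddition of a nitrile oxide to a nitrile.

Note to self, going through the partners one at a time. The small one, `[CH:2]#[N+:4][O-:5]`, is the parent nitrile oxide: a chain of three heavy atoms, with C2 triply bonded to N4 and N4 singly bonded to O5. N4 bears the formal positive charge, O5 the formal negative charge, and that one hydrogen on C2 is the whole of its substitution. The other partner, `[N:9]#[C:7]c1ncco1`, is an oxazole with a cyano group, C7 triply bonded to N9. Its ring has five atoms, and C7 is attached to the ring carbon that stands between the ring oxygen and the ring nitrogen. N9 is the terminal atom of the cyano group and has no substituent.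

Now the bonds. Two bonds form: C2-N9 joins the nitrile oxide carbon to the cyano nitrogen, and O5-C7 joins the oxide oxygen to the cyano carbon. C2-N4 and N9-C7, each drawn triple in the reactants, are each drawn double in a Kekulé form of the product. The oxazole ring has no bond on the list of changes.

New in `c1coc(-[c:7]2[n:9][cH:2][n:4][o:5]2)n1` is a neutral oxadiazole ring of five atoms: C7, O5, N4, C2 and N9. C2 now bears N9 alongside its hydrogen, and C7 now bears O5 alongside N9 and the oxazole ring.

Geometries from B3LYP-D3(BJ)/def2-SVP; on them electronic energies in the gas phase, barriers from the separated molecules. 16.3 kcal/mol at B3LYP/def2-SVP, 12.6 kcal/mol at B3LYP-D3(BJ)/def2-SVP: this step's barrier moves by -3.7 kcal/mol between the two. Its class, 63 steps computed alike, has a median of -4.9 kcal/mol for that change, with eight of ten from -5.7 kcal/mol to -4.2 kcal/mol: this step lies over the upper end of that span. The barrier at B3LYP/def2-SVP with the class's median added came within 0.8 kcal/mol of the barrier at B3LYP-D3(BJ)/def2-SVP in eight of ten or more of these steps: allow for as much on a next step of the class. On this step itself 16.3 kcal/mol with the median added gives 11.4 kcal/mol, 1.2 kcal/mol from the 12.6 kcal/mol at B3LYP-D3(BJ)/def2-SVP: outside that allowance; without the median added the miss is 3.7 kcal/mol; this step is itself among the 63 steps counted.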